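On seeing `C[CH2:4][CH:8](C)[NH:9][N:3]=O` beside its products `[H]/[N:9]=[CH:8]/C` and `C[CH2:4][N:3]=O`, the forecaster pictured an ethyl group walking from carbon to the nitroso nitrogen within a closed loop of the reacting atoms. As drawn, C4 is bonded to C8, C8 to N9, and N9 to N3, which carries the oxygen. C4-N3 forms, C8-C4 breaks, N9-N3 breaks, and C8-N9 rises to a double bond.

How costly should such a shift be? The forecaster reasoned that a shift around so tight a loop would lack an easy orbital pathway. It reasoned that two sigma bonds would have to be weakened in the same step, so a large price would be due. The forecaster thought that the nitroso group could take up some charge as the new bond to nitrogen builds. It thought that the amine nitrogen could push electron density toward the carbon that gives up the ethyl group, and that this would ease the cost a little.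

How long should the partial bonds be? The forecaster argued that a primary alkyl carbon would be a poor migrator, since it would have neither a lone pair nor a pi system to bridge the two ends. The partial bonds were therefore expected to be stretched out on both the forming and the breaking side.

Where on the way should the saddle point lie? The forecaster judged that the two products would be stable closed-shell molecules, so that the reaction should cost few kilocalories overall. A saddle point in the middle of the way was what it expected from that.

Now the geometry of the calculation. The reacting atoms C4, C8, N9 and N3 close a ring of four atoms at the transition state. The bond that forms starts from a contact and ends as C4-N3 at 1.48 Å at the product end of the path. At the saddle point the optimised structure has C4-N3 at 2.21 Å at the transition state. For this distance, the forecast of 2.05 Å for C4-N3 was 0.16 Å too short.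

The next question is the bond between the two nitrogen atoms. The reactant minimum holds N9-N3 at 1.33 Å at the reactant end of the path. In the saddle-point structure one finds N9-N3 at 1.85 Å at the transition state. The forecast of 1.80 Å for N9-N3 was 0.05 Å too short, which counts as a hit.

The carbon-carbon bond completes the ring. It stands as C8-C4 at 1.54 Å at the reactant end of the path and as C8-C4 at 2.26 Å at the transition state.

What does the climb cost? A convention is needed beforehand: unless something else is named, an energy here is an electronic energy at ωB97M-V/def2-TZVP on geometries from B3LYP-D3(BJ)/def2-SVP in the gas phase, and a barrier is counted from the minimum at the reactant end of the path. The search for the saddle point yields a barrier of 77.6 kcal/mol in electronic energy above the minimum at the reactant end of the path at ωB97M-V/def2-TZVP//B3LYP-D3(BJ)/def2-SVP in the gas phase. On the height, the blind forecast of 58.0 kcal/mol for the barrier in electronic energy above the minimum at the reactant end of the path at ωB97M-V/def2-TZVP//B3LYP-D3(BJ)/def2-SVP in the gas phase was 19.6 kcal/mol too low. Across the whole step the calculation finds a reaction energy of 19.9 kcal/mol in electronic energy between the minima at the two ends of the path at ωB97M-V/def2-TZVP//B3LYP-D3(BJ)/def2-SVP in the gas phase. At this level, the reaction costs more overall than the few kilocalories that the forecaster expected.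

How far have the bonds come at the top? One more convention: by bond order is meant the Wiberg bond order in the IAO basis, by charge the IAO charge, at B3LYP-D3(BJ)/def2-SVP. By this count, C4-N3 stands at 37% of its change in bond order at the transition state, while C8-C4 stands at 64% of its change in bond order. For the nitrogen-nitrogen bond, N9-N3 stands at 60% of its change in bond order. The imine bond in the making appears as C8-N9 with a bond order of 1.36. Over the set, the three forming and breaking bonds have made 54% of their change in bond order on average. As to the place of the saddle point on the way, the blind forecast that the transition state would be central holds: this is a central transition state.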